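For the step `COC(=O)c1ccccc1-[c:9]1[n:7][n:6][n:5](C)[n:4]1>>COC(=O)c1ccccc1[C:9]#[N+:4][N-:5]C.[N:7]#[N:6]`, which bonds change, how far apart do two kinds of calculation place its barrier, and what is to be allowed for on a next step of its class?

The step drawn here, read from left to right, is a loss of dinitrogen from a 2,5-disubstituted tetrazole to a nitrile imine.

The bonds to be broken are C9-N7 and N5-N6, and the bonds that gain order are C9-N4 and N6-N7; each of these last two joins atoms that are already bonded in the reactant. The reactant `COC(=O)c1ccccc1-[c:9]1[n:7][n:6][n:5](C)[n:4]1` consists of two rings joined by a single bond. The tetrazole ring has five members, C9 and the four nitrogen atoms N4, N5, N6 and N7, linked in the sequence C9, N7, N6, N5, N4 and back to C9. C9 is the sole carbon of this ring and bears the benzene ring. N5 bears a methyl group, and N4, N6 and N7 carry no substituent. On the benzene ring, the carbon next to the one bonded to C9 carries a methyl ester group, with a carbonyl carbon, a double-bonded oxygen and a methoxy oxygen. The ester group and the methyl group on N5 stand outside the set of changing bonds.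

Loss of C9-N7 and N5-N6 opens the tetrazole ring at two places. The N6-N7 unit leaves as `N#N`, with a triple bond between its two atoms. The other product is the open chain `C[N-:5][N+:4]#[C:9]c1ccccc1C(=O)OC`, in which C9 is triply bonded to N4, N4 bears a formal positive charge, and N5 bears a formal negative charge beside its methyl group.

On geometries from B3LYP-D3(BJ)/def2-SVP throughout: electronic energies in the gas phase, with barriers from the reactant at its lowest located minimum. From M06-2X/def2-TZVP to ωB97M-V/def2-TZVP this step's barrier goes from 50.2 kcal/mol to 51.7 kcal/mol: by +1.5 kcal/mol. That move has a median of +1.2 kcal/mol in its class (125 steps computed alike) and runs from +0.7 kcal/mol to +1.9 kcal/mol in eight of ten: this step lies inside that span. A next step of this class computed alike: its barrier at M06-2X/def2-TZVP plus the class's median, give or take 0.7 kcal/mol, is what to expect at ωB97M-V/def2-TZVP: it held in eight of ten or more of these steps. This step's own sum, 51.4 kcal/mol, misses its barrier at ωB97M-V/def2-TZVP by 0.3 kcal/mol: within the allowance.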